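`CO[C:9](=O)[C@@:1]1(C)[CH:7]=[CH:5][C:6](c2cc(F)cc(F)c2)=[CH:2]1`

Notes for later, on this ester shift. C1 is the saturated ring carbon and carries a methyl group and the ester group, bonded through its carbonyl carbon C9. The ring neighbours of C1 are C2 and C7, each a CH. C2 is double-bonded to C6, which bears the difluorophenyl ring, and C7 is double-bonded to C5. The step as drawn: `CO[C:9](=O)[C@@:1]1(C)[CH:7]=[CH:5][C:6](c2cc(F)cc(F)c2)=[CH:2]1>>CO[C:9](=O)[C@H:2]1[C:1](C)=[CH:7][CH:5]=[C:6]1c1cc(F)cc(F)c1`. The step drawn here, read from left to right, is a [1,5]-sigmatropic shift of an acyl group around a cyclopentadiene ring. C9-C1 breaks and C9-C2 forms, so the ester group moves onto C2 and the methyl group stays on C1. C1-C7 and C6-C5 rise to double bonds, while C2-C6 and C5-C7 drop to single bonds.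

The forecaster reasoned that a carbonyl carbon should travel more easily than a simple alkyl group. It reasoned that the empty pi-type orbital of that carbon could interact with the diene in a bridged transition structure. It pictured partial negative character on the ring and partial positive character on the ester carbon. The methyl group on C1 was expected to help that polarization slightly, which is probably mistaken, since methyl is a weak donor and tends to oppose negative character on the ring. The aryl ring on C6 was expected to neither help nor hinder much. For the end of the step, the forecaster reasoned that a methyl group sits better on a ring double bond than on a saturated carbon. It judged that the ester is conjugated to nothing in either isomer. The balance should then come from alkene substitution and from relief at the doubly substituted carbon. The product was expected to lie below the reactant.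

Now the height of the step. The level is ωB97M-V/def2-TZVP//B3LYP-D3(BJ)/def2-SVP in the gas phase and the energies are given in electronic energy, unless something else is named; a barrier is counted from the reactant at its lowest located minimum. The bare climb comes out as a 29.4 kcal/mol barrier in electronic energy above the reactant at its lowest located minimum at ωB97M-V/def2-TZVP//B3LYP-D3(BJ)/def2-SVP in the gas phase. For that height, the blind forecast of 27.0 kcal/mol for the barrier in electronic energy above the reactant at its lowest located minimum at ωB97M-V/def2-TZVP//B3LYP-D3(BJ)/def2-SVP in the gas phase lies 2.4 kcal/mol under the calculated value.

With zero-point energy included, the step has a 28.0 kcal/mol barrier in electronic energy with zero-point energy above the reactant at its lowest located minimum at ωB97M-V/def2-TZVP//B3LYP-D3(BJ)/def2-SVP in the gas phase. Enthalpy gives a 27.8 kcal/mol barrier in enthalpy above the reactant at its lowest located minimum at ωB97M-V/def2-TZVP//B3LYP-D3(BJ)/def2-SVP in the gas phase. The free energy of activation is the gap in Gibbs free energy between the saddle point and the reactant minimum, the quantity that enters the exponent of a rate expression. The harmonic treatment gives a 30.0 kcal/mol barrier in free energy (harmonic, 1 atm) above the reactant at its lowest located minimum at ωB97M-V/def2-TZVP//B3LYP-D3(BJ)/def2-SVP in the gas phase. Handling the low modes the Grimme way gives a 28.9 kcal/mol barrier in free energy (low modes after Grimme, 1 atm) above the reactant at its lowest located minimum at ωB97M-V/def2-TZVP//B3LYP-D3(BJ)/def2-SVP in the gas phase. With the other standard state, the harmonic treatment has a 30.0 kcal/mol barrier in free energy (harmonic, 1 M) above the reactant at its lowest located minimum at ωB97M-V/def2-TZVP//B3LYP-D3(BJ)/def2-SVP in the gas phase. The Grimme treatment there has a 28.9 kcal/mol barrier in free energy (low modes after Grimme, 1 M) above the reactant at its lowest located minimum at ωB97M-V/def2-TZVP//B3LYP-D3(BJ)/def2-SVP in the gas phase.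

Now where the step leads. The path closes with a -4.0 kcal/mol reaction energy in electronic energy between the minima at the two ends of the path at ωB97M-V/def2-TZVP//B3LYP-D3(BJ)/def2-SVP in the gas phase. The geometry level has a -6.2 kcal/mol reaction energy in electronic energy between the minima at the two ends of the path at B3LYP-D3(BJ)/def2-SVP in the gas phase. The relaxed molecules have a -4.4 kcal/mol reaction energy in electronic energy between the separate, relaxed molecules of the two sides at ωB97M-V/def2-TZVP//B3LYP-D3(BJ)/def2-SVP in the gas phase. The blind forecast of -4.0 kcal/mol for the reaction energy in electronic energy between the separate, relaxed molecules of the two sides at ωB97M-V/def2-TZVP//B3LYP-D3(BJ)/def2-SVP in the gas phase lies 0.4 kcal/mol over the calculated value and counts as a hit.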